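`COC(=O)[C:8](C)=[N+:2]=[N-:9].FC[C:4]#[CH:1]`

Two new bonds have to be made in this step, C8-C1 and N9-C4, and you can read them straight off the reaction as drawn: `COC(=O)[C:8](C)=[N+:2]=[N-:9].FC[C:4]#[CH:1]>>COC(=O)[C@:8]1(C)[N:2]=[N:9][C:4](CF)=[CH:1]1`. Does anything have to break outright? No: as drawn, C8-N2 drops to a single bond, and C1-C4 goes from a triple to a double bond.

As drawn, from left to right, this step is a 1,3-dipolar cycloaddition of a diazo compound to an alkyne.

Now look at the atoms. C8 carries a methyl group and the ester group, and it is bound to N2, which carries the positive formal charge, while N9 at the end of the chain carries the negative one. On the other partner, C4 bears the fluoromethyl group and C1 bears a hydrogen. In the product, C8 has four single bonds, and C4 holds the fluoromethyl group on a ring double bond.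

Where do the energies come from? The saddle point and the minima on both sides were optimised at B3LYP-D3(BJ)/def2-SVP, and every other level here is a single point on those geometries. At the saddle point, the reacting atoms form a ring of five atoms, and the ester carbonyl group is s-trans to the reacting C8-N2 double bond.

So you have two open questions. How high is the barrier of this step, and how far does that number differ from level to level? The level is B3LYP-D3(BJ)/def2-SVP in the gas phase, the energies are given in electronic energy and a barrier is counted from the separated molecules, unless something else is named.

Take the other levels one at a time, starting each time from the geometry's own level. To begin with, from B3LYP-D3(BJ)/def2-SVP to B3LYP/def2-SVP//B3LYP-D3(BJ)/def2-SVP the barrier, counted from the separated molecules, rises by 6.7 kcal/mol; both barriers are in electronic energy in the gas phase. What about the next functional? From B3LYP-D3(BJ)/def2-SVP to PBE0-D3(BJ)/def2-SVP//B3LYP-D3(BJ)/def2-SVP the barrier, counted from the separated molecules, moves by 0.8 kcal/mol: the two values count as about the same; both barriers are in electronic energy in the gas phase. And the one after that? From B3LYP-D3(BJ)/def2-SVP to ωB97X-D/def2-SVP//B3LYP-D3(BJ)/def2-SVP the barrier, counted from the separated molecules, rises by 3.1 kcal/mol; both barriers are in electronic energy in the gas phase. The last level in the series brings in the second basis set, and from B3LYP-D3(BJ)/def2-SVP to ωB97X-D/def2-TZVP//B3LYP-D3(BJ)/def2-SVP the barrier, counted from the separated molecules, rises by 5.9 kcal/mol; both barriers are in electronic energy in the gas phase.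

You have the shifts, so what are the barriers themselves? On the geometries optimised at B3LYP-D3(BJ)/def2-SVP, the saddle point's and those of the minima on both sides, the barrier in electronic energy above the separated molecules in the gas phase comes to 10.9 kcal/mol at B3LYP-D3(BJ)/def2-SVP, 17.6 kcal/mol at B3LYP/def2-SVP, 10.1 kcal/mol at PBE0-D3(BJ)/def2-SVP, 14.0 kcal/mol at ωB97X-D/def2-SVP and 16.8 kcal/mol at ωB97X-D/def2-TZVP.

Now turn to the other end of the path: what does the step come to overall? Go through the levels in the same order, and you start with a reaction energy of -48.3 kcal/mol at B3LYP-D3(BJ)/def2-SVP in the gas phase, in electronic energy, between the separate, relaxed molecules of the two sides. Next stands a reaction energy of -41.7 kcal/mol at B3LYP/def2-SVP//B3LYP-D3(BJ)/def2-SVP in the gas phase, in electronic energy, between the separate, relaxed molecules of the two sides. After that you meet a reaction energy of -56.7 kcal/mol at PBE0-D3(BJ)/def2-SVP//B3LYP-D3(BJ)/def2-SVP in the gas phase, in electronic energy, between the separate, relaxed molecules of the two sides. Then comes a reaction energy of -54.6 kcal/mol at ωB97X-D/def2-SVP//B3LYP-D3(BJ)/def2-SVP in the gas phase, in electronic energy, between the separate, relaxed molecules of the two sides. The series closes with a reaction energy of -48.7 kcal/mol at ωB97X-D/def2-TZVP//B3LYP-D3(BJ)/def2-SVP in the gas phase, in electronic energy, between the separate, relaxed molecules of the two sides.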